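Let me write the step down: `Fc1c(F)c(F)c([N:9]=[N+:5]=[N-:6])c(F)c1F.C[C:1](C)=[CH:4]OC(F)(F)F>>C[C:1]1(C)[N:6]=[N:5][N:9](c2c(F)c(F)c(F)c(F)c2F)[C@H:4]1OC(F)(F)F`.

Two new bonds have to be made: N9-C4 and N6-C1. No bond is drawn as breaking. C4-C1 drops to a single bond. N9-N5 drops to a single bond. N9 carries the pentafluorophenyl ring. C4 carries the trifluoromethoxy group and one hydrogen. C1 carries two methyl groups. N6 is the free end of the azide chain, so the two new bonds close a ring of five atoms: C1, N6, N5, N9 and C4.

As drawn, from left to right, this step is a 1,3-dipolar cycloaddition of an azide to an alkene.

At the saddle point the reacting atoms form a ring of five atoms. I take that saddle point and the minima on both sides as optimised at B3LYP-D3(BJ)/def2-SVP, in the gas phase. Every other level is a single point on those structures.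

Three questions are open. How high is the barrier? What does the whole step release or cost? How far does each number differ from level to level?

Unless something else is named, barriers are counted from the separated molecules and given in electronic energy, in the gas phase, at B3LYP-D3(BJ)/def2-SVP.

I start with the geometry's own level. The calculation puts the step at a 12.3 kcal/mol barrier above the separated molecules, in electronic energy at B3LYP-D3(BJ)/def2-SVP in the gas phase. For the whole step I write down a reaction energy of -31.4 kcal/mol between the separate, relaxed molecules of the two sides, in electronic energy at B3LYP-D3(BJ)/def2-SVP in the gas phase.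

Now I keep the name of the functional and change the basis set. The saddle point now stands at a 20.3 kcal/mol barrier above the separated molecules, in electronic energy at B3LYP/6-31G(d)//B3LYP-D3(BJ)/def2-SVP in the gas phase. The two sides come out with a reaction energy of -23.7 kcal/mol between the separate, relaxed molecules of the two sides, in electronic energy at B3LYP/6-31G(d)//B3LYP-D3(BJ)/def2-SVP in the gas phase. I note the shift: set against B3LYP-D3(BJ)/def2-SVP, B3LYP/6-31G(d)//B3LYP-D3(BJ)/def2-SVP raises the barrier, counted from the separated molecules, by 8.0 kcal/mol; both barriers are in electronic energy in the gas phase.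

Next I change the functional and keep the basis set of the geometry's level. Here I have a 12.8 kcal/mol barrier above the separated molecules, in electronic energy at PBE0-D3(BJ)/def2-SVP//B3LYP-D3(BJ)/def2-SVP in the gas phase. Beside it goes a reaction energy of -38.1 kcal/mol between the separate, relaxed molecules of the two sides, in electronic energy at PBE0-D3(BJ)/def2-SVP//B3LYP-D3(BJ)/def2-SVP in the gas phase. I record the shift as well: set against B3LYP-D3(BJ)/def2-SVP, PBE0-D3(BJ)/def2-SVP//B3LYP-D3(BJ)/def2-SVP moves the barrier, counted from the separated molecules, by 0.5 kcal/mol: the two values count as about the same; both barriers are in electronic energy in the gas phase.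

Now a new functional and a new basis set, both at once. On those same geometries the step comes out with a 17.4 kcal/mol barrier above the separated molecules, in electronic energy at M06-2X/6-311+G(d,p)//B3LYP-D3(BJ)/def2-SVP in the gas phase. The whole step stands at a reaction energy of -36.1 kcal/mol between the separate, relaxed molecules of the two sides, in electronic energy at M06-2X/6-311+G(d,p)//B3LYP-D3(BJ)/def2-SVP in the gas phase. On to the shift: set against B3LYP-D3(BJ)/def2-SVP, M06-2X/6-311+G(d,p)//B3LYP-D3(BJ)/def2-SVP raises the barrier, counted from the separated molecules, by 5.1 kcal/mol; both barriers are in electronic energy in the gas phase.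

Two levels remain, and they share one basis set. I take the first of them. The step has a 21.9 kcal/mol barrier above the separated molecules, in electronic energy at ωB97X-D/def2-TZVP//B3LYP-D3(BJ)/def2-SVP in the gas phase. Its two sides show a reaction energy of -31.4 kcal/mol between the separate, relaxed molecules of the two sides, in electronic energy at ωB97X-D/def2-TZVP//B3LYP-D3(BJ)/def2-SVP in the gas phase. Set against B3LYP-D3(BJ)/def2-SVP, ωB97X-D/def2-TZVP//B3LYP-D3(BJ)/def2-SVP raises the barrier, counted from the separated molecules, by 9.6 kcal/mol; both barriers are in electronic energy in the gas phase.

One level is left. There I find an 18.6 kcal/mol barrier above the separated molecules, in electronic energy at ωB97M-V/def2-TZVP//B3LYP-D3(BJ)/def2-SVP in the gas phase. The two sides come to a reaction energy of -36.1 kcal/mol between the separate, relaxed molecules of the two sides, in electronic energy at ωB97M-V/def2-TZVP//B3LYP-D3(BJ)/def2-SVP in the gas phase. Set against B3LYP-D3(BJ)/def2-SVP, ωB97M-V/def2-TZVP//B3LYP-D3(BJ)/def2-SVP raises the barrier, counted from the separated molecules, by 6.3 kcal/mol; both barriers are in electronic energy in the gas phase.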